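`Clc1ccccc1[N:7]=[N+:8]=[N-:4].NC(=O)[CH:2]=[CH2:6]`

The question: when ortho-chlorophenyl azide meets acrylamide in this step, which atoms become bonded, and what does each of them bear in the product?

The answer starts from the ring of five reacting atoms at the saddle point, N7, N8, N4, C2 and C6, in the reaction `Clc1ccccc1[N:7]=[N+:8]=[N-:4].NC(=O)[CH:2]=[CH2:6]>>NC(=O)[C@@H:2]1[N:4]=[N:8][N:7](c2ccccc2Cl)[CH2:6]1`.

The step drawn here, read from left to right, is a 1,3-dipolar cycloaddition of an azide to an alkene.

The azide `[N-:4]=[N+:8]=[N:7]c1ccccc1Cl` is a chain of three nitrogen atoms. N7 is the terminal nitrogen that bears the benzene ring, N8 is the central nitrogen with the formal positive charge, and N4 is the free terminal nitrogen with the formal negative charge. The chlorine atom stands on the ring carbon next to the one that bears N7, the ortho position. The alkene `[CH2:6]=[CH:2]C(N)=O` is acrylamide. Its double bond is C6-C2: C6 is a methylene end with two hydrogens, and C2 bears one hydrogen and the primary amide group, whose carbon holds a doubly bonded oxygen and an amino group.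

Two bonds form between the molecules. N7-C6 is a new bond from the aryl-bearing nitrogen to the methylene end. N4-C2 is a new bond from the free terminal nitrogen to the carbon that bears the amide group. C6-C2 drops to a single bond, and N7-N8 drops to a single bond. N4-N8 is drawn as a double bond on both sides of the arrow.

The product `NC(=O)[C@H:2]1[CH2:6][N:7](c2ccccc2Cl)[N:8]=[N:4]1` is neutral as drawn, with a new five-membered ring of three nitrogen atoms and two carbon atoms. In this ring, N7 bears the ortho-chlorophenyl group, C6 bears two hydrogens, and C2, a stereocentre as drawn, bears one hydrogen and the amide group.

In this class two molecules meet at the saddle point; level, geometries and harmonic frequencies: B3LYP-D3(BJ)/def2-SVP, gas phase; both barriers count from the separated molecules.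

Vibrations keep half a quantum each even at absolute zero: the zero-point energy; its change on the way to the saddle point goes into the barrier.

The barrier goes from 9.3 kcal/mol in electronic energy to 10.7 kcal/mol with zero-point energy: by +1.4 kcal/mol.

Over 470 counted reactions of the class: a median of +1.1 kcal/mol, +0.9 kcal/mol to +1.4 kcal/mol for four in five.

For a further reaction of the class: its electronic barrier plus 1.1 kcal/mol, margin 0.3 kcal/mol: enough in at least four of five counted reactions.

9.3 kcal/mol plus 1.1 kcal/mol makes 10.4 kcal/mol; computed: 10.7 kcal/mol; the gap, 0.3 kcal/mol, lies inside the margin.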